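The forecaster could see the structures, the bonds that change, the level and the medium. It could see no number of the calculation, and nothing in a drawing gives a distance or an energy. The step as drawn is `COC(=O)[C:9]1=[CH:8][C@@H:6]2[C@](C)(C=O)C[C@H:3]1[O:1][C:2]2=O>>COC(=O)[C:9]1=[CH:3]C[C@@](C)(C=O)[CH:6]=[CH:8]1.O=[C:2]=[O:1]`.

As drawn, from left to right, this step is a retro-Diels-Alder loss of carbon dioxide from the bicyclic adduct of a 2-pyrone and an alkene.

What can be read off the drawing? A carbocycle runs through C9, C8, C6, the quaternary carbon, a methylene group and C3. The bridge links C6 to C3 through C2 and O1, and C2 also carries the carbonyl oxygen. C9 carries the ester group and is double-bonded to C8, while the quaternary carbon bears a methyl group and an aldehyde group. C6-C2 and C3-O1 break, and C2 and O1 leave as carbon dioxide. In the drawn product, C6-C8, C9-C3 and O1-C2 are double bonds, and C8-C9 is a single bond.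

How high should the barrier be? The forecaster reasoned that the ester group on C9 would accept electron density arriving from the breaking C6-C2 bond. That should lower the barrier. The forecaster also reasoned that the developing conjugation would help the transition state.

How should the two bonds stand at the saddle point? The forecaster thought the polar carbon-oxygen bond would be weaker and more easily lengthened. It expected C3-O1 to run ahead and to reach the longer distance, with C6-C2 somewhat shorter.

What should the transition state look like? The forecaster reasoned that both bonds would be stretched well past their equilibrium values, while the new pi bonds would be only partly formed. It concluded that the transition state should sit roughly midway along the path.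

Now the calculation. By bond order is meant the Wiberg bond order in the IAO basis, by charge the IAO charge, at B3LYP-D3(BJ)/def2-SVP.

What distance does the carbon-oxygen bond reach? The optimised structures have a C3-O1 distance of 1.45 Å at the reactant end of the path and a C3-O1 distance of 2.16 Å at the transition state. The forecast of 2.25 Å for C3-O1 was 0.09 Å too long, which counts as a hit.

And the carbon-carbon bond to the bridge? Here the computed path has a C6-C2 distance of 1.53 Å at the reactant end of the path and a C6-C2 distance of 1.82 Å at the transition state. The forecast of 2.15 Å for C6-C2 was 0.33 Å too long.

How far have the bonds come at the saddle point? The two breaking bonds show a bond order of 0.55 for C6-C2 and a bond order of 0.27 for C3-O1. In the carbocycle stand a bond order of 1.29 for C6-C8, a bond order of 1.36 for C9-C3 and a bond order of 1.39 for C8-C9. The departing bridge has a bond order of 1.53 for O1-C2. C6-C2 stands at 40% of its change in bond order, and C3-O1 stands at 70% of its change in bond order. The two breaking bonds have made 55% of their change in bond order on average. The blind forecast that the transition state would be central holds: this is a central transition state.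

What remains is the energy. Barriers are counted from the reactant at its lowest located minimum; unless something else is named they are given in free energy (harmonic, 1 atm), in the gas phase, at ωB97M-V/def2-TZVP//B3LYP-D3(BJ)/def2-SVP. Over the whole step the calculation arrives at a reaction energy in free energy (harmonic, 1 atm) between the separate, relaxed molecules of the two sides at ωB97M-V/def2-TZVP//B3LYP-D3(BJ)/def2-SVP in the gas phase that comes to -17.2 kcal/mol. The saddle point stands at a barrier of 34.2 kcal/mol in free energy (harmonic, 1 atm) above the reactant at its lowest located minimum at ωB97M-V/def2-TZVP//B3LYP-D3(BJ)/def2-SVP in the gas phase. The blind forecast of 31.0 kcal/mol for the barrier in free energy (harmonic, 1 atm) above the reactant at its lowest located minimum at ωB97M-V/def2-TZVP//B3LYP-D3(BJ)/def2-SVP in the gas phase was 3.2 kcal/mol too low.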